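The question is which bonds the dipole `N#CC[C:4]#[N+:5][S-:2]` makes with the ketone `CC[C:9](C1CC1)=[O:1]` on each of the two ways of adding, how high each barrier is, and what sets the two transition states apart.

The dipole carries a cyanomethyl group on C4, and C4 is triply bonded to N5. N5 bears a formal positive charge, and its other neighbour, S2, bears a formal negative one. In the ketone, the carbonyl carbon C9 holds an ethyl group and a cyclopropyl ring, and O1 stands at the other end of the double bond. The reacting ends of the dipole are C4 and S2, those of the ketone C9 and O1, so two pairings are open.

The carbon to dipole carbon path: this way round is one of two ways in which these two partners could add; calculation alone does not settle which way such partners take in an experiment. Drawn out, it is `N#CC[C:4]#[N+:5][S-:2].CC[C:9](C1CC1)=[O:1]>>CC[C@@:9]1(C2CC2)[C:4](CC#N)=[N:5][S:2][O:1]1`: C4-C9 and S2-O1 form, and the product is `CC[C@]1(C2CC2)OSN=C1CC#N`. The other pairing is the carbon to dipole sulfur path, `N#CC[C:4]#[N+:5][S-:2].CC[C:9](C1CC1)=[O:1]>>CC[C@@:9]1(C2CC2)[S:2][N:5]=[C:4](CC#N)[O:1]1`: C4-O1 and S2-C9 form, and the product is `CC[C@:9]1(C2CC2)[O:1][C:4](CC#N)=[N:5][S:2]1`. Each product holds a new five-membered ring. On both paths C9-O1 drops to a single bond, and C4-N5, triple in the dipole, is drawn double in the product.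

Three things are open. How far have the new bonds come at each transition state? How high is each barrier? And how does the charge on the atoms of the dipole differ between the two transition states?

The charges are IAO charges and the bond orders are of Wiberg's kind, in the IAO basis, at B3LYP-D3(BJ)/def2-SVP. Along the carbon to dipole carbon path, where C9 meets C4 and O1 meets S2, the two forming bonds have made 39% of their change in bond order on average at the transition state of the carbon to dipole carbon path. The carbon to dipole sulfur path brings O1 to C4 and C9 to S2, and there the two forming bonds have made 32% of their change in bond order on average at the transition state of the carbon to dipole sulfur path. As for the position of these saddle points on the way from the two molecules to the ring, the transition state is early in both paths.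

Now the heights. What follows is electronic energy at ωB97M-V/def2-TZVP on geometries from B3LYP-D3(BJ)/def2-SVP in the gas phase wherever nothing else is named, with each barrier counted from the separated molecules. Placing the two saddle points on one scale, going from the carbon to dipole carbon path to the carbon to dipole sulfur path lowers the barrier in electronic energy above the separated molecules at ωB97M-V/def2-TZVP//B3LYP-D3(BJ)/def2-SVP in the gas phase by 14.5 kcal/mol, from 19.2 kcal/mol to 4.7 kcal/mol. As the verdict on these barriers, the carbon to dipole sulfur path is favoured over the carbon to dipole carbon path, of the paths computed. A second pair of barriers stands beside these: the barrier in electronic energy above the separated molecules at B3LYP-D3(BJ)/def2-SVP in the gas phase on the carbon to dipole carbon path, 15.1 kcal/mol, is higher than that on the carbon to dipole sulfur path, 2.0 kcal/mol. The products come next: the reaction energy in electronic energy between the separate, relaxed molecules of the two sides at ωB97M-V/def2-TZVP//B3LYP-D3(BJ)/def2-SVP in the gas phase on the carbon to dipole sulfur path, -42.8 kcal/mol, is lower than that on the carbon to dipole carbon path, -27.7 kcal/mol.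

What separates the two transition states? Begin with the balance between the two new bonds on each path. In the calculation, the synchronicity at the transition state of the carbon to dipole carbon path, 0.83, is smaller than that at the transition state of the carbon to dipole sulfur path, 1.00. For the pair of bonds on the second path, C4-O1 and S2-C9 are about equally far along at the transition state of the carbon to dipole sulfur path.

Then the charges, beginning at the sulfur end of the dipole: the charge on S2 at the transition state of the carbon to dipole carbon path, 0.27 e, is more positive than that at the transition state of the carbon to dipole sulfur path, -0.06 e. At its carbon end, the charge on C4 at the transition state of the carbon to dipole sulfur path, 0.23 e, is more positive than that at the transition state of the carbon to dipole carbon path, 0.10 e. Does the charge on C4 go along with the barrier in this pair?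

In this pair the lower barrier in electronic energy above the separated molecules at ωB97M-V/def2-TZVP//B3LYP-D3(BJ)/def2-SVP in the gas phase goes with the more positive charge on C4 at the transition state.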